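How high is the barrier of this step, and how far does the number differ from level to level?

Let us begin with the ring of atoms in which the bonds change, and for that we look at the step as drawn: `C1CC1[N+:5](=[CH2:8])[O-:4].Clc1cccc([C:7]#[CH:3])c1>>Clc1cccc([C:7]2=[CH:3][O:4][N:5](C3CC3)[CH2:8]2)c1`. As drawn, from left to right, this step is a 1,3-dipolar cycloaddition of a nitrone to an alkyne. In `C1CC1[N+:5](=[CH2:8])[O-:4]`, N5 carries the cyclopropyl ring and a formal positive charge, O4 has a formal negative charge, and C8 is a methylene end, double-bonded to N5. In `Clc1cccc([C:7]#[CH:3])c1`, C7 and C3 share the triple bond; C7 bears the chlorinated benzene ring, and C3 bears its hydrogen. Two bonds must form, C8-C7 and O4-C3. C8-N5 drops to a single bond, and in `Clc1cccc([C:7]2=[CH:3][O:4][N:5](C3CC3)[CH2:8]2)c1` a double bond joins C7 and C3. At the saddle point, the reacting atoms C8, N5, O4, C3 and C7 form a ring of five atoms.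

This saddle point and the minima on both sides were optimised at B3LYP-D3(BJ)/def2-SVP. Every other level is a single point on those geometries. So two questions are open: how high is the barrier at each level, and how large is each shift against the geometry's own level?

One convention comes first: what follows is electronic energy at B3LYP-D3(BJ)/def2-SVP in the gas phase, with each barrier counted from the separated molecules, wherever nothing else is named. On that footing, the step has a 9.7 kcal/mol barrier above the separated molecules, in electronic energy at B3LYP-D3(BJ)/def2-SVP in the gas phase. I take the other levels in the order of their names. The first assigns the saddle point a 16.1 kcal/mol barrier above the separated molecules, in electronic energy at B3LYP/6-31G(d)//B3LYP-D3(BJ)/def2-SVP in the gas phase. What does the second level say? The same structures receive an 8.9 kcal/mol barrier above the separated molecules, in electronic energy at B3LYP-D3(BJ)/6-31G(d)//B3LYP-D3(BJ)/def2-SVP in the gas phase. With the third level, the step has an 11.4 kcal/mol barrier above the separated molecules, in electronic energy at M06-2X/6-31G(d)//B3LYP-D3(BJ)/def2-SVP in the gas phase. The fourth level assigns a 15.4 kcal/mol barrier above the separated molecules, in electronic energy at M06-2X/def2-TZVP//B3LYP-D3(BJ)/def2-SVP in the gas phase. And the last? There the saddle point carries a 15.9 kcal/mol barrier above the separated molecules, in electronic energy at ωB97X-D/def2-TZVP//B3LYP-D3(BJ)/def2-SVP in the gas phase.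

Now the two ends of the step, in the same order. The geometry's own level has a reaction energy of -51.1 kcal/mol between the separate, relaxed molecules of the two sides, in electronic energy at B3LYP-D3(BJ)/def2-SVP in the gas phase. The first of the other levels assigns a reaction energy of -46.8 kcal/mol between the separate, relaxed molecules of the two sides, in electronic energy at B3LYP/6-31G(d)//B3LYP-D3(BJ)/def2-SVP in the gas phase. The second has a reaction energy of -53.0 kcal/mol between the separate, relaxed molecules of the two sides, in electronic energy at B3LYP-D3(BJ)/6-31G(d)//B3LYP-D3(BJ)/def2-SVP in the gas phase. From the third comes a reaction energy of -55.9 kcal/mol between the separate, relaxed molecules of the two sides, in electronic energy at M06-2X/6-31G(d)//B3LYP-D3(BJ)/def2-SVP in the gas phase. The fourth assigns a reaction energy of -48.6 kcal/mol between the separate, relaxed molecules of the two sides, in electronic energy at M06-2X/def2-TZVP//B3LYP-D3(BJ)/def2-SVP in the gas phase. The last has a reaction energy of -49.9 kcal/mol between the separate, relaxed molecules of the two sides, in electronic energy at ωB97X-D/def2-TZVP//B3LYP-D3(BJ)/def2-SVP in the gas phase.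

That leaves the second question, so let us set each barrier against the geometry's own level, keeping the order. For the first level, from B3LYP-D3(BJ)/def2-SVP to B3LYP/6-31G(d)//B3LYP-D3(BJ)/def2-SVP the barrier, counted from the separated molecules, rises by 6.4 kcal/mol; both barriers are in electronic energy in the gas phase. For the second, from B3LYP-D3(BJ)/def2-SVP to B3LYP-D3(BJ)/6-31G(d)//B3LYP-D3(BJ)/def2-SVP the barrier, counted from the separated molecules, moves by 0.8 kcal/mol: the two values count as about the same; both barriers are in electronic energy in the gas phase. Taking the third, from B3LYP-D3(BJ)/def2-SVP to M06-2X/6-31G(d)//B3LYP-D3(BJ)/def2-SVP the barrier, counted from the separated molecules, rises by 1.7 kcal/mol; both barriers are in electronic energy in the gas phase. With the fourth, from B3LYP-D3(BJ)/def2-SVP to M06-2X/def2-TZVP//B3LYP-D3(BJ)/def2-SVP the barrier, counted from the separated molecules, rises by 5.7 kcal/mol; both barriers are in electronic energy in the gas phase. Finally, from B3LYP-D3(BJ)/def2-SVP to ωB97X-D/def2-TZVP//B3LYP-D3(BJ)/def2-SVP the barrier, counted from the separated molecules, rises by 6.2 kcal/mol; both barriers are in electronic energy in the gas phase.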